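Trace the reaction `C/[CH:9]=[C:7](\C)[C:6](O)(O)[OH:3]>>C[CH:9]1[C:7](C)([OH:3])[C:6]1(O)O` along its path and say how high its barrier is and in what order its bonds change.

The bonds change in a ring of four atoms: C6, C7, C9 and O3. In the reactant C6 carries three hydroxyl groups, one of them the group with O3, and is joined to C7. C7 and C9 share a double bond, and each of the two bears a methyl group. In the product O3 stands on C7 as a hydroxyl group, while the other two hydroxyl groups stay on C6. The product as drawn also holds a three-membered carbon ring. Its corners are C6, C7 and C9. So C6-C9 forms, C7-O3 forms, C6-O3 breaks and C7-C9 drops to a single bond. C6 and C7 stay joined in both structures. The drawn structures leave open the height of the barrier, the place of the transition state on the path and the sequence of the bond changes.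

Throughout, barriers are counted from the minimum at the reactant end of the path; unless something else is named they are given in electronic energy, in the gas phase, at B3LYP-D3(BJ)/def2-SVP. By bond order is meant the Wiberg bond order in the IAO basis.

The three bonds to read along the path are C6-O3, C7-O3 and C6-C9. 25% into the stretch of the path in which the bonds change, the electronic energy at B3LYP-D3(BJ)/def2-SVP in the gas phase stands at 58.3 kcal/mol above the minimum at the reactant end of the path; C6-C9 is 2.41 Å long (bond order 0.02), C7-O3 is 2.18 Å long (0.07), C6-O3 is 2.10 Å long (0.46).

Where does the transition state lie? The transition state comes at 46% of the stretch of the path in which the bonds change. What do the same three bonds, C6-C9, C7-O3 and C6-O3, look like at that point? 46% into the stretch of the path in which the bonds change, the electronic energy at B3LYP-D3(BJ)/def2-SVP in the gas phase stands at 76.6 kcal/mol above the minimum at the reactant end of the path; C6-C9 is 2.33 Å long (bond order 0.21), C7-O3 is 1.78 Å long (0.45), C6-O3 is 2.33 Å long (0.13).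

How high is that saddle point? The climb comes out as a barrier of 76.6 kcal/mol in electronic energy above the minimum at the reactant end of the path at B3LYP-D3(BJ)/def2-SVP in the gas phase. Beside it stands a barrier of 78.9 kcal/mol in electronic energy above the minimum at the reactant end of the path at ωB97M-V/def2-TZVP//B3LYP-D3(BJ)/def2-SVP in the gas phase.

How far have the bond changes come at the transition state? Judged by how far the bond changes have come at the transition state, 52% on average (under 40% early, over 60% late), the transition state is central; the per cent of the stretch says where it lies on the way, which is another measure.

Do the bonds change together or one after the other? Along the path C6-O3 changes before C6-C9, and along the path C7-O3 lags behind C6-O3. At which point of the stretch is each bond half changed? C6-O3 is half changed at 22% of the stretch of the path in which the bonds change; C7-O3 is half changed at 47% of that stretch; C6-C9 is half changed at 58% of that stretch. As for the profile of the energy, the path runs in one stage.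

Then C6-C9, C7-O3 and C6-O3 come up once more, on the product side of the saddle point. 99% into the stretch of the path in which the bonds change, the electronic energy at B3LYP-D3(BJ)/def2-SVP in the gas phase stands at 47.0 kcal/mol above the minimum at the reactant end of the path; C6-C9 is 1.71 Å long (bond order 0.81), C7-O3 is 1.40 Å long (0.96), C6-O3 is 2.49 Å long (0.02). At 99% of that stretch the path is not yet at its end: the energy there lies 27.0 kcal/mol above the minimum at the product end of the path. The calculation gives a 20.0 kcal/mol reaction energy in electronic energy between the minima at the two ends of the path at B3LYP-D3(BJ)/def2-SVP in the gas phase.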